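`Fc1ccccc1[C:6]#[N+:3][O-:1].FC(F)(F)[C:5]#[CH:7]>>Fc1ccccc1-[c:6]1[n:3][o:1][c:5](C(F)(F)F)[cH:7]1`

`Fc1ccccc1[C:6]#[N+:3][O-:1].COC[C:5]#[CH:7]>>COC[c:5]1[o:1][n:3][c:6](-c2ccccc2F)[cH:7]1`

Taken from left to right as drawn, the one reaction is a 1,3-dipolar cycloaddition of a nitrile oxide to an alkyne and so is the other.

Both the trifluoromethyl member and the methoxymethyl member begin from the same nitrile oxide, with a fluorinated phenyl ring on C6 of the chain C6, N3, O1, and in both the partner is a terminal alkyne whose C7 carries a hydrogen. On the left-hand side of each reaction stand two separate molecules. The nitrile oxide has a triple bond C6-N3, a formal plus charge on N3 and a formal minus charge on O1, and the alkyne has its triple bond C7-C5. On the right-hand side stands one neutral molecule with a ring of five atoms, running O1, N3, C6, C7, C5 and back to O1. The right-hand side has two bonds that the left-hand side lacks: C6-C7 and O1-C5. The triple bonds C6-N3 and C7-C5 are gone, and each of those atom pairs remains joined by a ring bond. The one group that is changed stands on C5. In the trifluoromethyl member it is a carbon bearing three fluorines; in the methoxymethyl member it is a methylene carbon bearing a methoxy oxygen, which in turn carries a methyl. On both sides of each reaction this group sits directly on an atom whose bonds change: on the left on the alkyne carbon C5, on the right on the ring carbon C5, bonded to O1.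

For both members the reaction energy is taken between the separate, relaxed molecules of the two sides, right-hand side less left-hand side; neither the level nor the medium changes: each number is a reaction energy at B3LYP-D3(BJ)/def2-SVP in the gas phase; the structures of reactants and products were optimised once, at B3LYP-D3(BJ)/def2-SVP, and their harmonic frequencies come from that level too; lower means further towards the negative; at 1.0 kcal/mol or less apart, two reaction energies are too close to call; free energy is meant at 298.15 K, with each molecule as an ideal gas at 1 atm; a product that is one molecule has less free motion than the two reactants had, and only the free energy counts that loss of entropy.

In electronic energy the trifluoromethyl member shows a reaction energy of -84.1 kcal/mol, the methoxymethyl member one of -83.6 kcal/mol: too close to call, the difference being 0.5 kcal/mol.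

The trifluoromethyl member has a reaction energy of -66.9 kcal/mol in free energy, the methoxymethyl member one of -65.7 kcal/mol: a difference of 1.2 kcal/mol, and the trifluoromethyl member lies lower.

On paper, the methoxymethyl member's reaction forwards and the trifluoromethyl member's backwards add up to an exchange, whose energy is the methoxymethyl member's reaction energy less the trifluoromethyl member's.

As the kind of energy changes, the trifluoromethyl member's reaction energy shifts by +17.2 kcal/mol, the methoxymethyl member's by +17.9 kcal/mol; with its sign, the difference is +0.5 kcal/mol before and +1.2 kcal/mol after the change, 0.7 kcal/mol apart.

For this class the count runs over 101 pairs, which draw on 82 reactions: by size, reaction energies shift by 17.8 kcal/mol in the median and differences change by 0.8 kcal/mol; eight in ten differences change by no more than 1.6 kcal/mol; of 61 pairs with a lower member in electronic energy, that member is still the lower in free energy in 52, the other one in none, and the call is too close in 9; this pair was itself counted.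

If the pair is a new one of this class, the difference in free energy can be put equal to the one in electronic energy, a rule that is off by 1.6 kcal/mol or less eight times out of ten; in 52 of the 61 ranked pairs the lower member stays the same; single reaction energies are shifted at least twice as much, 17.8 kcal/mol against 0.8 kcal/mol in the median; the accuracy of the harmonic treatment is not what these counts test.

For this pair the rule is off by 0.7 kcal/mol, a miss within the 1.6 kcal/mol that covers eight pairs in ten; in electronic energy no lower member can be named, while in free energy the trifluoromethyl member lies lower.

How often such an estimate holds was counted on some computed cases of the class; for further cases it may hold less often.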